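`O=c1o[cH:7][cH:1][cH:4][c:2]1C(F)(F)F.CO[C:9]#[C:5]C>>CO[C:9]1=[C:5](C)[C@:2]2(C(F)(F)F)C(=O)O[C@H:7]1[CH:1]=[CH:4]2`

`O=c1o[cH:7][cH:1][cH:4][c:2]1C(F)(F)F.CS[C:9]#[C:5]C>>CS[C:9]1=[C:5](C)[C@:2]2(C(F)(F)F)C(=O)O[C@H:7]1[CH:1]=[CH:4]2`

Each of the two reactions drawn here, read from left to right, is a Diels-Alder reaction of a 2-pyrone with an alkyne.

The methoxy member and the methylthio member differ at a single position: C9 of the alkyne bears a methoxy group in the methoxy member and a methylthio group in the methylthio member, attached through oxygen in the one and through sulfur in the other. The pyrone is the same in both: a six-membered ring made up of the ring oxygen, the carbonyl carbon and the four carbons C2, C4, C1 and C7. A trifluoromethyl group stands on C2, next to the carbonyl carbon, and C7 is bonded to the ring oxygen. The diene of the ring runs from C2 through C4 and C1 to C7. In the alkyne, C5 carries a methyl group and is joined to C9 by the triple bond. In both reactions two bonds form, C2-C5 and C7-C9, and no bond breaks. C2-C4 and C1-C7 each drop to a single bond, C4-C1 rises to a double bond, and C5-C9 becomes a double bond. The changed group thus sits directly on an atom that gains a bond. Each product is a bridged bicyclic lactone: a six-membered carbocycle runs through C2, C5, C9, C7, C1 and C4, and the carbonyl carbon and ring oxygen span C2 and C7 as a bridge. The methoxy or methylthio group stays on C9.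

Every barrier below is an electronic energy at B3LYP-D3(BJ)/def2-SVP; either member's barrier starts from the separated molecules; both media use one set of geometries, optimised in the gas phase; gaps of 1.0 kcal/mol or less are left uncalled. The methoxy member comes to a barrier of 15.8 kcal/mol in the gas phase, the methylthio member to one of 17.1 kcal/mol; the methoxy member's is the lower by 1.3 kcal/mol. In a conductor-like polarizable continuum model of toluene the barrier is 16.9 kcal/mol for the methoxy member and 18.1 kcal/mol for the methylthio member: the methoxy member has the lower barrier, by 1.2 kcal/mol. Between the gas phase and the conductor-like model of toluene the two barriers move by +1.1 kcal/mol (the methoxy member) and +1.0 kcal/mol (the methylthio member); taken as the methylthio member's barrier less the methoxy member's, the gap is +1.3 kcal/mol in the gas phase and +1.2 kcal/mol in the conductor-like model of toluene, a move of 0.1 kcal/mol. For the 533 pairs counted in this class, which 315 reactions make up, the same change of medium moves a barrier by 0.7 kcal/mol in the median and a pair's gap by 0.2 kcal/mol, sizes without sign; eight of ten gaps move by 0.5 kcal/mol or less; 344 of the pairs have a gap that is called in the gas phase: in the conductor-like model of toluene the order is kept in 320 of these, turned round in none and too close to call in 24; this pair is one of those counted. Where a further pair of the class comes in, take the gap in the gas phase as the estimate of the gap in the conductor-like model of toluene, usually to within 0.5 kcal/mol; against a gap's 0.2 kcal/mol, a barrier's own median move is 0.7 kcal/mol: twice as much or more; how true the continuum model is lies outside these numbers. Here the gap moves by 0.1 kcal/mol, which is within the allowance of 0.5 kcal/mol; the pair's order holds: the methoxy member has the lower barrier in the gas phase and in the conductor-like model of toluene.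

How often such an estimate holds was counted on some computed cases of the class; for further cases it may hold less often.

Outside that comparison, on the same geometries, the more reliable ωB97M-V/def2-TZVP gives gas-phase barriers of 23.6 kcal/mol for the methoxy member and 22.3 kcal/mol for the methylthio member. By those values the methylthio member has the lower barrier, the reverse of the order found above. In toluene, by the same solvent shifts as above, they become 24.7 kcal/mol for the methoxy member and 23.3 kcal/mol for the methylthio member, so there the methylthio member has the lower barrier, the reverse of the order found above.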